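Look at the drawing with me, and keep every number out of your head for now. On seeing `C1[N:9]=[CH:6][CH:4]=[C:8]=[N:2][CH2:5]1>>C1[N:9](/[CH:6]=[CH:4]\[C:8]#[N:2])[CH2:5]1`, the forecaster thought of an intramolecular displacement that would contract the ring. Let us check what that drawing gives you. Count the ring on the left: N9, C6, C4, C8, N2, C5 and the unlabelled methylene carbon make seven atoms. You see C8 with double bonds to both C4 and N2, and you see N2 bonded to C5, a saturated carbon. On the right, N9, C5 and that unlabelled carbon make a three-membered ring, and a chain runs out from N9 through C6 and C4 to a cyano group at C8.

Which bonds must change? C5-N9 forms and C5-N2 breaks. In the same step C8-N2 rises to a triple bond and C6-C4 rises to a double bond, while C4-C8 and N9-C6 each drop to a single bond.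

What did the forecaster make of that? It pictured the lone pair of N9 attacking C5 as N2 left. The forecaster reasoned that the cumulated unit would collapse into the cyano group. It argued that this collapse would be the main driving force. The forecaster judged that the price would lie in closing the three-membered ring. It also reasoned that N9 could not reach C5 from directly behind the departing N2. The forecaster inferred a figure for the barrier by weighing that bent approach and the new ring against the formation of the cyano group. It reasoned that the transition state should not be late because the product would lie far downhill. It expected a central transition state with a roughly synchronous exchange. It also guessed a length for C5-N2 and one for C5-N9 at that point.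

Now you may open the calculation. How high is the climb? One convention comes along with the answer: barriers are counted from the minimum at the reactant end of the path; unless something else is named they are given in electronic energy, in the gas phase, at ωB97M-V/def2-TZVP//B3LYP-D3(BJ)/def2-SVP. Three levels speak to this climb. The calculation finds a 54.8 kcal/mol barrier in electronic energy above the minimum at the reactant end of the path at B3LYP-D3(BJ)/def2-SVP in the gas phase. Next comes a 59.2 kcal/mol barrier in electronic energy above the minimum at the reactant end of the path at M06-2X/def2-TZVP//B3LYP-D3(BJ)/def2-SVP in the gas phase. The value to keep in mind is a 58.2 kcal/mol barrier in electronic energy above the minimum at the reactant end of the path at ωB97M-V/def2-TZVP//B3LYP-D3(BJ)/def2-SVP in the gas phase. The blind forecast of 27.0 kcal/mol for the barrier in electronic energy above the minimum at the reactant end of the path at ωB97M-V/def2-TZVP//B3LYP-D3(BJ)/def2-SVP in the gas phase was 31.2 kcal/mol too low.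

And the far end of the path? The balance of the whole step is a -17.4 kcal/mol reaction energy in electronic energy between the minima at the two ends of the path at ωB97M-V/def2-TZVP//B3LYP-D3(BJ)/def2-SVP in the gas phase. How many stages does the path take? The path runs in one stage.

Now go to the saddle point itself and take the breaking bond. You begin with C5-N2 at 1.50 Å at the reactant end of the path. The optimised saddle point has C5-N2 at 1.99 Å at the transition state. The forecast of 1.90 Å for C5-N2 was 0.09 Å too short, which counts as a hit.

Then take the forming bond, which finishes as C5-N9 at 1.44 Å at the product end of the path. At the saddle point you find C5-N9 at 2.20 Å at the transition state. The forecast of 2.05 Å for C5-N9 was 0.15 Å too short, which counts as a hit. Set the two side by side: C5-N2 at the transition state, 1.99 Å, is shorter than C5-N9, 2.20 Å.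

Lengths are one yardstick. What about bond orders and charges? Here is the convention for those: by bond order is meant the Wiberg bond order in the IAO basis, by charge the IAO charge, at B3LYP-D3(BJ)/def2-SVP. Look at the two bonds at C5, where the saddle point shows a C5-N2 bond order of 0.50 at the transition state and a C5-N9 bond order of 0.28. Along the chain you find a C8-N2 bond order of 2.39 and a C4-C8 bond order of 1.37. Toward N9 stand a C6-C4 bond order of 1.34 and an N9-C6 bond order of 1.56.

Do the charges on the atoms shift? On N9 you read a charge of -0.29 e on N9 at the reactant end of the path, then a charge of -0.34 e on N9 at the transition state. For N2 the pair is a charge of -0.24 e on N2 at the reactant end of the path and a charge of -0.22 e on N2 at the transition state. For C5 it is a charge of -0.14 e on C5 at the reactant end of the path and a charge of -0.11 e on C5 at the transition state.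

How far along the path does all this put you? C5-N2 stands at 45% of its change in bond order, and C5-N9 stands at 25% of its change in bond order. On average the two forming and breaking bonds stand at 35% of their change in bond order. The calculation adds a synchronicity of 0.71 at the transition state. The exchange is thus less synchronous than the forecaster expected, with the breaking of C5-N2 ahead of the forming of C5-N9. As to the look of the transition state, the blind forecast that the transition state would be central does not hold: this is an early transition state.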